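In the reactant `C=[C:5](N)[N:1](N)[C:9](=O)[O:6]C` the central nitrogen, N1, carries an amino group and stands between two carbons, C5 and C9. C5 is an alkene carbon: it bears a methylene end through a double bond, and it bears an amino group of its own. C9 is the carbonyl carbon of a methyl ester group, with a doubly bonded oxygen and the ester oxygen O6, and O6 in turn bears the methyl group. The reaction as drawn is `C=[C:5](N)[N:1](N)[C:9](=O)[O:6]C>>C=[C:5](N)[O:6]C.N[N:1]=[C:9]=O`, one molecule going to two. What is called its class here: steps of two public data sets, computed anew, whose bonds form, break and change in order between the same elements and in the same pattern as this one's.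

In this step one bond forms and two bonds break. C5-O6 is the new bond, joining the ester oxygen to the alkene carbon. N1-C5 breaks, which parts the central nitrogen from the alkene carbon. C9-O6 breaks, which parts the ester oxygen from the carbonyl carbon. N1-C9 rises to a double bond. C5, N1, C9 and O6 are the reacting atoms, and at the saddle point they form a ring of four atoms. The methylene end, both amino groups, the carbonyl oxygen and the methyl group keep their drawn attachments throughout. The products are `C=[C:5](N)[O:6]C`, where C5 now bears a methoxy group in place of the nitrogen, and the isocyanate `N[N:1]=[C:9]=O`, where N1 and C9 are doubly bonded and N1 bears its amino group.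

The geometries come from B3LYP-D3(BJ)/def2-SVP; the barriers, electronic energies in the gas phase, count from the minimum at the reactant end of the path. From B3LYP/def2-SVP to B3LYP-D3(BJ)/def2-SVP this step's barrier goes from 76.4 kcal/mol to 75.6 kcal/mol: by -0.8 kcal/mol. Eight of ten of the 143 steps of its class computed alike show a move between -1.0 kcal/mol and +0.3 kcal/mol, with a median of -0.3 kcal/mol: this step lies inside that span. A small median move, -0.3 kcal/mol: what counts on a next step of this class computed alike is the allowance, 0.7 kcal/mol around the barrier at B3LYP/def2-SVP with the median added: it held in eight of ten or more of these steps. For this step the sum is 76.1 kcal/mol and the barrier at B3LYP-D3(BJ)/def2-SVP 75.6 kcal/mol: 0.5 kcal/mol apart, within the allowance; with nothing added the two barriers lie 0.8 kcal/mol apart; this step is one of the 143 steps counted.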